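What could the forecaster see? I list it. Two drawn reactants, `C[C:6](N)=[O:4]` and `CC=[CH2:7]`. One drawn product, `C/C=[CH:7]\[C:6](C)(N)[OH:4]`. The bonds that change. The method and the medium. It saw nothing that a calculation returns: no energy, no distance, no bond order.

I read the drawings myself. C7 is the terminal alkene carbon of the second reactant, and it carries H7. C6 is the carbonyl carbon of the first reactant, and it bears a methyl group, an amino group and O4. In the product C6-C7 forms. O4-H7 forms. C7-H7 breaks. C6-O4 drops to a single bond. The four reacting atoms C6, C7, H7 and O4 make a ring of four.

Now the forecaster's reasoning, in brief. The forecaster reasoned that a hydrogen on a trigonal carbon is strongly bound. It thought that negative character growing on C7 would be poorly tolerated there. The forecaster argued that the amino group feeds electron density into the carbonyl group, and that this would make C6 a reluctant target. It reasoned that a ring of four would give the moving hydrogen poor overlap. From all this the forecaster expected a very costly step. The forecaster judged that the product gives up the carbonyl pi bond for a new sigma bond and a hydroxyl group, and that the energy balance should be near zero or against the product. From that balance it expected a late transition state. It pictured H7 as well detached from C7 and substantially bound to O4 there.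

I turn to the calculation. Geometry comes before anything else. The saddle point shows lengths of 2.27 Å for C6-C7 and 1.14 Å for O4-H7 and 1.57 Å for C7-H7 at the transition state.

Distances alone do not tell me how far each bond has changed. I need bond orders, and a convention for them: charges are IAO charges and bond orders are Wiberg bond orders in the IAO basis, at B3LYP-D3(BJ)/def2-SVP on the data set's geometries. On the new carbon-carbon bond: C6-C7 has made 28% of its change in bond order at the transition state. On the two bonds to hydrogen: O4-H7 has made 54% of its change in bond order, and C7-H7 has made 69% of its change in bond order. I set the carbon-carbon bond beside each of them. At the transition state, O4-H7 is further along than C6-C7. C7-H7 is further along than C6-C7 at the transition state. For the carbonyl bond the calculation gives a C6-O4 bond order of 1.13 at the transition state. Where does the charge sit? The calculation gives a charge of -0.48 e on C7 and a charge of 0.31 e on H7. One figure covers the three bonds: on average the three forming and breaking bonds stand at 50% of their change in bond order.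

Now the energies. A convention is needed here too: energies are given in electronic energy at B3LYP-D3/TZVP in the gas phase, unless something else is named, and a barrier is counted from the separate reactants, each as the data set optimised it on its own. The RGD1 data set gives the energies, at B3LYP-D3/TZVP; ours, on the set's geometries, are the bond orders and charges, at B3LYP-D3(BJ)/def2-SVP; the set assigned the saddle point to this reaction with a trained classifier, and it reports no path followed from it at a DFT level. For the forward direction the calculation gives a barrier of 75.6 kcal/mol in electronic energy at B3LYP-D3/TZVP in the gas phase (above the separate reactants, each as the data set optimised it on its own). The balance of the two sides comes out as a 10.3 kcal/mol reaction energy in electronic energy at B3LYP-D3/TZVP in the gas phase (between the molecules of the two sides, each as the data set optimised it on its own). For the way back the calculation gives a reverse barrier of 65.3 kcal/mol in electronic energy at B3LYP-D3/TZVP in the gas phase (above the product as the data set optimised it on its own).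

I go through the verdicts one by one. On the barrier: the blind forecast of 63.0 kcal/mol for the barrier in electronic energy at B3LYP-D3/TZVP in the gas phase (above the separate reactants, each as the data set optimised it on its own) lies 12.6 kcal/mol under the calculated value. On the place of the saddle point between the two sides: the blind forecast that the transition state would be late does not hold: this is a central transition state. On the new bond to oxygen: the blind forecast of 1.25 Å for O4-H7 at the transition state is 0.11 Å longer than the calculated value and counts as a hit. On the breaking bond to carbon: the forecast of 1.45 Å for C7-H7 is 0.12 Å shorter than the calculated value and counts as a hit.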